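Student: How do I work out what the saddle point of this dehydrogenation looks like, and how high it sits?

Here is the problem as it is set. Given the reaction `C=[CH:4]C[C:9](N)=[C:8](N)[NH2:6]>>[H]/[N:6]=[C:8](\N)[C:9]1(N)C[C:4]1=C.[H][H]`, what is the barrier, and what are the lengths of H6-H4, C9-C4, C4-H4 and N6-H6 at the transition state? The convention is this: unless something else is named, an energy here is an electronic energy at B3LYP-D3/TZVP in the gas phase, and a barrier is counted from the reactant as the data set optimised it on its own. The energies are the RGD1 data set's own, at B3LYP-D3/TZVP; the set assigned the saddle point to this reaction with a trained classifier and reports no path followed from it at a DFT level; bond orders and charges are ours, at B3LYP-D3(BJ)/def2-SVP on the data set's geometries.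

Begin with the drawn structures. In the reactant `C=[CH:4]C[C:9](N)=[C:8](N)[NH2:6]`, C4 is an alkene carbon that carries H4, and one methylene group separates it from C9. C9 is double-bonded to C8, and C8 carries the amino nitrogen N6 with its hydrogen H6. In the products, H4 and H6 have left as dihydrogen, so H6-H4 forms while C4-H4 breaks and N6-H6 breaks. The bond C9-C4 forms, and with the methylene group between the two carbons a three-membered ring closes. C8-C9 drops to a single bond, and C8-N6 rises to a double bond. Count the reacting atoms round: H4, C4, C9, C8, N6, H6. They make a ring of six atoms at the transition state.

How high should the barrier be? The forecaster reasoned that two strong bonds to hydrogen have to be given up at once. It reasoned that the new carbon-carbon and hydrogen-hydrogen bonds would repay only the weak beginnings of their worth at the saddle point. It also expected a small ring to force a compressed geometry, and it expected the amino groups to give only limited help. On the geometry, the forecaster thought that the two hydrogens would have to come close to each other before the carbon-hydrogen bond gives way, so it expected a largely formed hydrogen-hydrogen bond. The forecaster pictured the ring closure as the slower partner, so that the carbon-carbon contact should still be long.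

Now the energies. For the climb the calculation gives an 88.5 kcal/mol barrier in electronic energy at B3LYP-D3/TZVP in the gas phase (above the reactant as the data set optimised it on its own). Against that number, the blind forecast of 73.0 kcal/mol for the barrier in electronic energy at B3LYP-D3/TZVP in the gas phase (above the reactant as the data set optimised it on its own) came out 15.5 kcal/mol too low. For the balance of the two sides the calculation gives a reaction energy of 44.0 kcal/mol in electronic energy at B3LYP-D3/TZVP in the gas phase (between the molecules of the two sides, each as the data set optimised it on its own). For the way back it gives a reverse barrier of 44.5 kcal/mol in electronic energy at B3LYP-D3/TZVP in the gas phase (above the separate products, each as the data set optimised it on its own).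

Next, the geometry of the six-atom ring. The calculated saddle point shows lengths of 0.99 Å for H6-H4 and 1.60 Å for C9-C4 and 1.45 Å for C4-H4 and 1.35 Å for N6-H6 at the transition state. On the hydrogen pair: the forecast of 1.05 Å for H6-H4 came out 0.06 Å too long, which counts as a hit. On the ring-closing bond: the forecast of 2.25 Å for C9-C4 came out 0.65 Å too long.

How far has each bond come? One definition is needed here: by bond order is meant the Wiberg bond order in the IAO basis, by charge the IAO charge, at B3LYP-D3(BJ)/def2-SVP on the data set's geometries. On the ring closure and the new dihydrogen bond: C9-C4 stands at 85% of its change in bond order at the transition state, and H6-H4 stands at 41% of its change in bond order. On the two bonds that give up their hydrogens: C4-H4 stands at 55% of its change in bond order, and N6-H6 stands at 55% of its change in bond order. Comparing the two new bonds directly, at the transition state, C9-C4 is further along than H6-H4. The forecaster's guess that the ring closure would be the slower partner did not hold. The backbone between them has a C8-C9 bond order of 1.08 at the transition state and a C8-N6 bond order of 1.49. As a whole, the four forming and breaking bonds have made 59% of their change in bond order on average, and the saddle point is central.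

Answer: a barrier of 88.5 kcal/mol in electronic energy at B3LYP-D3/TZVP in the gas phase (above the reactant as the data set optimised it on its own); H6-H4 at 0.99 Å and C9-C4 at 1.60 Å and C4-H4 at 1.45 Å and N6-H6 at 1.35 Å at the transition state.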